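Two bonds have to be made and one has to be broken in `C[CH:1]=O.N[C:6](N)=[N:3]O>>C[C:1](=O)[N:3](O)[CH:6](N)N`: C1-N3 and H1-C6 form, C1-H1 breaks. C6-N3 drops to a single bond. A sceptic begins by reading what the drawing can vouch for. In `C[CH:1]=O`, C1 carries a methyl group, a doubly bonded oxygen and the hydrogen H1. In `N[C:6](N)=[N:3]O`, C6 carries two amino groups and a double bond to N3, and N3 carries a hydroxyl group. In `C[C:1](=O)[N:3](O)[CH:6](N)N`, C1 still holds its methyl group and its oxygen and is joined to N3; N3 holds its hydroxyl group and stays joined to C6; C6 now carries the former H1 beside the two amino groups. So C1 and H1 part company and add across the double bond between C6 and N3: C1 ends on N3, H1 ends on C6. At the transition state the reacting atoms C1, H1, C6 and N3 form a ring of four atoms.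

All of this says what must change. It says nothing on cost or timing, and those are the things to establish. How high does the transition state stand above the complex of the two molecules? Where on the path does it lie? Does the path halt at an intermediate? Do the bonds change together or one after the other? What energy separates the two ends of the path?

Two conventions come ahead of any figure. What follows is electronic energy at B3LYP-D3(BJ)/def2-SVP in the gas phase wherever nothing else is named, with each barrier counted from the complex of the two partners. Charges are IAO charges and bond orders are Wiberg bond orders in the IAO basis.

The three bonds to watch are C1-N3, C1-H1 and H1-C6, and the question for each is what length and what bond order it has at a given spot. Take one such spot. 25% into the stretch of the path in which the bonds change, the electronic energy at B3LYP-D3(BJ)/def2-SVP in the gas phase stands at 22.4 kcal/mol above the complex of the two partners; H1-C6 is 2.23 Å long (bond order 0.00), C1-N3 is 1.82 Å long (0.46), C1-H1 is 1.15 Å long (0.87).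

The next thing to inspect is the summit itself, and the sceptic wants its height. The climb comes out as a 51.0 kcal/mol barrier in electronic energy above the complex of the two partners at B3LYP-D3(BJ)/def2-SVP in the gas phase. Beside it stands a 53.7 kcal/mol barrier in electronic energy above the complex of the two partners at ωB97M-V/def2-TZVP//B3LYP-D3(BJ)/def2-SVP in the gas phase. Where does that summit lie? The transition state comes at 60% of the stretch of the path in which the bonds change. Judged by how far the bond changes have come, the transition state is central. What do the three bonds look like there? 60% into the stretch of the path in which the bonds change, the electronic energy at B3LYP-D3(BJ)/def2-SVP in the gas phase stands at 51.0 kcal/mol above the complex of the two partners; H1-C6 is 1.63 Å long (bond order 0.32), C1-N3 is 1.55 Å long (0.80), C1-H1 is 1.51 Å long (0.42).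

Does an intermediate interrupt the way between the two ends? The path has a single stage. That leaves timing, and it has to be asked bond by bond. The atom to watch now is H1, which leaves C1 and ends on C6. For that transfer, along the path C1-H1 and H1-C6 change together. C1-H1 is half changed at 59% of the stretch of the path in which the bonds change, and H1-C6 is half changed at 64% of that stretch. And at what point has C1-N3 come to its own midway mark? C1-N3 is half changed at 39% of that stretch.

Now to the closing part of the stretch, to read the same three distances once more. 99% into the stretch of the path in which the bonds change, the electronic energy at B3LYP-D3(BJ)/def2-SVP in the gas phase stands at 12.0 kcal/mol above the complex of the two partners; H1-C6 is 1.12 Å long (bond order 0.91), C1-N3 is 1.42 Å long (1.05), C1-H1 is 2.25 Å long (0.00). At 99% of that stretch the path is not yet at its end: the energy there lies 20.0 kcal/mol above the minimum at the product end of the path. The calculation gives a reaction energy of -8.0 kcal/mol in electronic energy between the minima at the two ends of the path at B3LYP-D3(BJ)/def2-SVP in the gas phase.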